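`Fc1cccc([C:4]([C:3]2=[C:2]([CH3:9])CCC2)=[O:1])c1>>Fc1cccc(/[C:4](=[C:3]2\CCC[C:2]2=[CH2:9])[OH:1])c1`

`CC(C)C[C:4]([C:3]1=[C:2]([CH3:9])CCC1)=[O:1]>>CC(C)C/[C:4](=[C:3]1\CCC[C:2]1=[CH2:9])[OH:1]`

The two reactions shown share their class: either one, taken from left to right as drawn, is a [1,5] sigmatropic shift of hydrogen from a methyl group, cis to the carbonyl group, to the oxygen of an enone or enal, giving a dienol.

One group separates the two starting ketones: C4 carries a 3-fluorophenyl group in the 3-fluorophenyl member and an isobutyl group in the isobutyl member. Each left-hand side is an enone built on a five-membered carbon ring. The ring double bond is C2-C3; C2 carries the methyl carbon C9, which holds H9, and C3 carries the carbonyl carbon C4, double-bonded to O1. Each right-hand side is a dienol made of the same atoms: C9 is now a terminal methylene on C2, C4 is double-bonded to C3 outside the ring, and O1 is a hydroxyl oxygen holding the former H9. For both reactions, H9-O1 forms and H9-C9 breaks. In the carbon frame, C9-C2 rises to a double bond and C3-C4 rises to a double bond, while C2-C3 drops to a single bond and C4-O1 drops to a single bond. The changed group is bonded directly to C4 on both sides, and C4 is one of the atoms whose bonds change: a carbonyl carbon on the left, the hydroxyl-bearing end of a carbon-carbon double bond on the right. In the 3-fluorophenyl member a benzene ring carbon makes that link, with the fluorine at the meta position of the ring. In the isobutyl member the group's methylene carbon makes it, with the branching carbon next along the chain.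

At neither level is a structure relaxed again: reactants and products stand as optimised at B3LYP-D3(BJ)/def2-SVP; which member has the lower, that is the more negative, reaction energy is said only for differences above 1.0 kcal/mol; what is compared throughout is the electronic reaction energy in the gas phase; either member's reaction energy is a difference between the reactant and the product, each at its lowest located minimum: right-hand side less left-hand side.

At B3LYP/def2-SVP the reaction energy of the 3-fluorophenyl member is 12.0 kcal/mol and that of the isobutyl member 14.8 kcal/mol; the two differ by 2.8 kcal/mol, with the 3-fluorophenyl member the lower.

The 3-fluorophenyl member has a reaction energy of 12.1 kcal/mol at B3LYP-D3(BJ)/def2-SVP, the isobutyl member one of 13.4 kcal/mol; the difference comes to 1.3 kcal/mol, and the lower value belongs to the 3-fluorophenyl member.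

On paper, the isobutyl member's reaction forwards and the 3-fluorophenyl member's backwards add up to an exchange, whose energy is the isobutyl member's reaction energy less the 3-fluorophenyl member's.

The step from B3LYP/def2-SVP to B3LYP-D3(BJ)/def2-SVP changes the reaction energy of the 3-fluorophenyl member by +0.1 kcal/mol and that of the isobutyl member by -1.4 kcal/mol; with its sign, the difference is +2.8 kcal/mol before and +1.3 kcal/mol after the change, 1.5 kcal/mol apart.

From 120 reactions of this class 148 pairs were formed and counted: 0.3 kcal/mol is the median size of a difference's change, 0.3 kcal/mol that of a reaction energy's shift; in eight pairs out of ten the change is 0.9 kcal/mol or less; a lower member is named at B3LYP/def2-SVP in 95 pairs; at B3LYP-D3(BJ)/def2-SVP that member stays lower in 77, gives way in none, and the call is too close in 18; the pairs counted for the class include this pair.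

Given a further pair from this class, estimate the difference at B3LYP-D3(BJ)/def2-SVP by the one at B3LYP/def2-SVP; eight times out of ten the two lie within 0.9 kcal/mol; of the 95 ranked pairs the ranking survives in 77; single reaction energies are shifted no more than differences in this class: 0.3 kcal/mol against 0.3 kcal/mol in the median; the 0.9 kcal/mol reflects how the differences scatter, not how accurate either level is.

This pair's own difference changes by 1.5 kcal/mol between the two settings, outside the rule's 0.9 kcal/mol; at B3LYP/def2-SVP as at B3LYP-D3(BJ)/def2-SVP, the lower reaction energy belongs to the 3-fluorophenyl member.

How often such an estimate holds was counted on some computed cases of the class; for further cases it may hold less often.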